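`C/[N+:7]([O-:3])=[CH:4]/C1CC1.FC(F)C[C:9]#[CH:6]>>C[N:7]1[O:3][CH:6]=[C:9](CC(F)F)[C@H:4]1C1CC1`

`C/[N+:7]([O-:3])=[CH:4]/C1CC1.FC(F)(F)C[C:9]#[CH:6]>>C[N:7]1[O:3][CH:6]=[C:9](CC(F)(F)F)[C@H:4]1C1CC1`

Read from left to right, both reactions drawn here are of one class: each is a 1,3-dipolar cycloaddition of a nitrone to an alkyne.

The single change between the two structures lies in the alkyne: the difluoromethyl member carries a difluoromethyl group where the trifluoromethyl member carries a trifluoromethyl group, a fluorine atom taking the place of one hydrogen atom. C9 bears a methylene carbon, and the methylene carbon bears the changed group, which sits not on a reacting atom but on a neighbour of one. The nitrone is common to both members: N7 bears a methyl group and O3, with a formal positive charge on N7 and a formal negative charge on O3, and a double bond joins N7 to C4, which bears a cyclopropyl ring and one hydrogen atom. The alkyne is terminal: a triple bond joins C9 to C6, and C6 bears a hydrogen atom. In both members two bonds form, C4-C9 and O3-C6, and no bond breaks as drawn. C4-N7 drops to a single bond, and C9-C6 becomes a double bond. Each product is a neutral five-membered ring running N7, O3, C6, C9, C4, with the methyl group on N7, the cyclopropyl ring on C4 and the fluorinated side chain on C9.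

A gap is called only where it is larger than 1.0 kcal/mol; the zero of both barriers is the separated molecules; both levels are asked on one set of geometries, optimised at B3LYP-D3(BJ)/def2-SVP; electronic energy and the gas phase hold for every barrier here. At B3LYP-D3(BJ)/def2-SVP, the difluoromethyl member has a barrier of 7.7 kcal/mol and the trifluoromethyl member one of 6.4 kcal/mol; between the two lies a gap of 1.3 kcal/mol, the trifluoromethyl member being the lower. At ωB97M-V/def2-TZVP one finds a barrier of 13.1 kcal/mol for the difluoromethyl member and of 12.2 kcal/mol for the trifluoromethyl member; with 0.9 kcal/mol between the two, the barriers are too close to call. From B3LYP-D3(BJ)/def2-SVP to ωB97M-V/def2-TZVP the difluoromethyl member's barrier moves by +5.4 kcal/mol and the trifluoromethyl member's by +5.8 kcal/mol; taken as the trifluoromethyl member's barrier less the difluoromethyl member's, the gap is -1.3 kcal/mol at B3LYP-D3(BJ)/def2-SVP and -0.9 kcal/mol at ωB97M-V/def2-TZVP, a move of 0.4 kcal/mol. Taking the counted pairs of the class together, 258 pairs of 264 reactions, 4.9 kcal/mol is the median size of a barrier's move and 0.5 kcal/mol that of a gap's; eight of ten gaps move by 1.0 kcal/mol or less; counted over the 180 pairs whose gap is called at B3LYP-D3(BJ)/def2-SVP: the same order at ωB97M-V/def2-TZVP in 148, the other order in 1, too close to call in 31; this pair is among those counted. Turning to a further pair of the class, carry the gap over from B3LYP-D3(BJ)/def2-SVP to ωB97M-V/def2-TZVP unchanged and allow 1.0 kcal/mol, which covers eight cases of ten; the barriers themselves move at least twice as far: 4.9 kcal/mol in the median against 0.5 kcal/mol; how true either level is lies outside these numbers. Worked on this pair: a move of 0.4 kcal/mol, within the 1.0 kcal/mol that eight of ten keep; and the order that is called at B3LYP-D3(BJ)/def2-SVP cannot be called at ωB97M-V/def2-TZVP.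

How often such an estimate holds was counted on some computed cases of the class; for further cases it may hold less often.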